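Start with the bonds that have to be made and broken between the labelled atoms of `CC(C)(C)OC(=O)[CH:1]=[N+:6]=[N-:4].[CH:3]#[CH:8]>>CC(C)(C)OC(=O)[C@@H:1]1[N:6]=[N:4][CH:8]=[CH:3]1`. As drawn, from left to right, this step is a 1,3-dipolar cycloaddition of a diazo compound to an alkyne.

What do you have to make? C1-C3 forms and N4-C8 forms: two new bonds, and no bond in the drawing breaks outright. And the bonds that are already there? C1-N6 drops to a single bond, and C3-C8 drops to a double bond.

Now look at each molecule. The diazo compound is `CC(C)(C)OC(=O)[CH:1]=[N+:6]=[N-:4]`, a tert-butyl ester. Its C1 carries one hydrogen and the ester group, and the carbonyl carbon of that group is the atom bonded to C1. A double bond joins C1 to N6, and a second double bond joins N6 to the end atom N4. What do the formal charges say? Plus on N6, minus on N4. The alkyne is `[CH:3]#[CH:8]`: C3 and C8 each bear one hydrogen, and no other group sits on either carbon.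

Which end meets which? C1 bonds to C3, and N4 bonds to C8. At the saddle point the reacting atoms form a ring of five atoms, and the ester carbonyl group there is s-trans to the reacting C1-N6 double bond.

And the product, `CC(C)(C)OC(=O)[C@H:1]1[CH:3]=[CH:8][N:4]=[N:6]1`? What is new in it is a five-membered ring of C1, N6, N4, C8 and C3. C1 now bears its hydrogen, the ester group, N6 and C3, and it is a stereocentre, drawn with one configuration. The ring holds a double bond between N6 and N4 and another between C8 and C3, and no atom in it has a formal charge.

Both barriers count from the separated molecules, at B3LYP-D3(BJ)/def2-SVP in the gas phase, with geometries and harmonic frequencies of that level; in this class two molecules meet at the saddle point. Vibrations keep half a quantum each even at absolute zero: the zero-point energy; its change on the way to the saddle point goes into the barrier. The barrier goes from 14.5 kcal/mol in electronic energy to 15.6 kcal/mol with zero-point energy: by +1.1 kcal/mol. 227 reactions counted for the class: a median correction of +0.8 kcal/mol, four in five between +0.5 kcal/mol and +1.2 kcal/mol. What to try on a further reaction of the class: add 0.8 kcal/mol, allow a margin of 0.4 kcal/mol; at least four cases in five stayed inside that. This reaction's own sum, 15.3 kcal/mol, misses the computed 15.6 kcal/mol by 0.3 kcal/mol: inside the margin.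

How often such an estimate holds was counted on some computed cases of the class; for further cases it may hold less often.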